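`C=[C:9]1[O:6][C:4](=O)[C@@:7]1(C)c1ccccn1`

C7 carries a methyl group and a pyridine ring, and its neighbour C9 carries a methylene end: `C=[C:9]1[O:6][C:4](=O)[C@@:7]1(C)c1ccccn1>>C=[C:9]=[C:7](C)c1ccccn1.O=[C:4]=[O:6]`. As drawn, from left to right, this step is a loss of carbon dioxide from a 4-alkylidene beta-lactone to an allene. The starting molecule has a four-membered ring made of C4, O6, C9 and C7. C4 is the carbonyl carbon: its second oxygen stands outside the ring, and its ring partners are O6 and C7. C9 lies between O6 and C7, with a double bond to the methylene end. C7 is a stereocentre, and its pyridine ring is joined through the carbon next to the nitrogen. Two bonds break: C7-C4 and O6-C9. C7-C9 rises to a double bond, and the allene has C9 as its middle carbon. C4-O6 rises to a double bond, and C4 leaves with its two oxygens as carbon dioxide. The zero of every barrier is the reactant at its lowest located minimum; barriers are told in electronic energy, at B3LYP-D3(BJ)/def2-SVP; nothing was optimised in a solvent model: the gas-phase geometries are kept, and the energy in such a model is computed on them as they are. In the gas phase this step's barrier is 47.6 kcal/mol; in a conductor-like polarizable continuum model of acetonitrile it is 44.1 kcal/mol; the shift with the change of medium is -3.5 kcal/mol. Among the steps counted for the class, 60 in all, a median shift of -2.1 kcal/mol is found, and a span of -3.6 kcal/mol to -0.5 kcal/mol for eight of ten; this step is one of the counted; it lies within that span. If a further step of this class is in question, the barrier in the conductor-like model of acetonitrile is estimated as the one in the gas phase less 2.1 kcal/mol, plus or minus 1.6 kcal/mol, the farthest that the span runs from its median; the margin is as wide as the shift scatters in the class and says nothing of a model's accuracy; at 1.6 kcal/mol the margin is over half of the median's 2.1 kcal/mol: the rule says which way the barrier shifts rather than how far. Carried out on this step, the rule gives 47.6 kcal/mol less 2.1 kcal/mol, that is 45.5 kcal/mol; in the conductor-like model of acetonitrile the calculation finds 44.1 kcal/mol, so that 1.4 kcal/mol lies between the two, inside the margin; the barrier in the gas phase, left as it is, lies 3.5 kcal/mol from the value computed in the conductor-like model of acetonitrile.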